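Notes on this step, for later use. Start at the reactant end of the path, with the two partners as drawn: `CN(C)C(=O)[C:3]#[N+:7][N-:9]C.FC(F)(F)[N:1]=[CH2:5]>>CN(C)C(=O)[C:3]1=[N:7][N:9](C)[CH2:5][N:1]1C(F)(F)F`. The step drawn here, read from left to right, is a 1,3-dipolar cycloaddition of a nitrile imine to an imine.

Left partner: C3 carries the dimethylamide group and is triple-bonded to N7, which bears the formal plus charge. N9, bonded to N7, bears the formal minus charge and a methyl group. So the chain runs C3, N7, N9, with C3 and N9 as its two ends. Right partner: N1 carries the trifluoromethyl group and is double-bonded to the methylene carbon C5.

Two bonds form: C3-N1 and N9-C5. As drawn, C3-N7 goes from triple to double and N1-C5 drops to a single bond. No bond is drawn as breaking outright, and no hydrogen moves. The formal charges on N7 and N9 are gone from the drawn product. That product holds a five-membered ring, made up of C3, N7, N9, C5 and N1, with the dimethylamide group on C3, the trifluoromethyl group on N1 and the methyl group on N9.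

Two conventions for everything below. For these notes, unless the sentence names something else, read every energy as electronic energy at B3LYP-D3(BJ)/def2-SVP in the gas phase and every barrier as measured from the complex of the two partners. Also, the charges are IAO charges and the bond orders are of Wiberg's kind, in the IAO basis.

The atom pairs to look at are C3 with N1 and N9 with C5. 25% into the stretch of the path in which the bonds change, the electronic energy at B3LYP-D3(BJ)/def2-SVP in the gas phase stands at 6.6 kcal/mol above the complex of the two partners; C3-N1 is 2.64 Å long (bond order 0.08), N9-C5 is 2.25 Å long (0.22).

Where does the transition state lie? The transition state lies at 41% of the stretch of the path in which the bonds change.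

And how high is that saddle point? The calculation finds a barrier of 7.9 kcal/mol at B3LYP-D3(BJ)/def2-SVP in the gas phase, in electronic energy, above the complex of the two partners. Beside it stands a barrier of 9.8 kcal/mol at ωB97M-V/def2-TZVP//B3LYP-D3(BJ)/def2-SVP in the gas phase, in electronic energy, above the complex of the two partners.

Is this transition state early or late? Early or late is judged here by the bond orders: on average the two forming bonds have come 26% of their way at the transition state (early under 40%, late over 60%), which makes it early; the place on the way, in per cent of the stretch, is a second measure. The path runs in one stage.

The same two bonds, C3-N1 and N9-C5, are the ones to look at next. 97% into the stretch of the path in which the bonds change, the electronic energy at B3LYP-D3(BJ)/def2-SVP in the gas phase stands at 34.3 kcal/mol below the complex of the two partners; C3-N1 is 1.58 Å long (bond order 0.90), N9-C5 is 1.47 Å long (0.96). The path goes on beyond the point at 97% of that stretch: the energy there is still 11.9 kcal/mol above the minimum at the product end of the path. The step as a whole has a -46.2 kcal/mol reaction energy at B3LYP-D3(BJ)/def2-SVP in the gas phase, in electronic energy, between the minima at the two ends of the path.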